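Look at what sits on the reacting atoms in this drawn reaction: `C=C/[CH:5]=[N+:3](/C)[CH2-:6].CS[C:1]#[C:8]C>>C=C[C@@H:5]1[N:3](C)[CH2:6][C:8](C)=[C:1]1SC`. C5 carries the vinyl group, C6 is a bare methylene end, and N3 between them bears a methyl group. On the other partner, `C[C:8]#[C:1]SC`, C1 carries the methylthio group and C8 a methyl group. Which bonds must form? C5-C1 and C6-C8, two bonds that close a five-membered ring. What is changed? Only the group on C5: in the second member, `[CH2-]/[N+](C)=C\C(C)=O`, an acetyl group stands there in place of the vinyl group. That puts the change directly on an atom that gains a bond.

What would you expect from the structures alone? The forecaster reasoned that the sulfur lone pair would donate into the triple bond. It expected the triple-bond partner to donate into the empty orbital of the other partner. It reasoned that a carbonyl on C5 would pull that orbital down strongly. It thought a vinyl group would lower that orbital to a weaker degree. The forecaster expected the acetyl member to have the lower barrier, and it guessed a definite size for the gap.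

Here the level is ωB97M-V/def2-TZVP//B3LYP-D3(BJ)/def2-SVP in the gas phase, energies are told in electronic energy and a barrier is measured from the separated molecules, save where something else is named. The blind forecast that the acetyl member would have the lower barrier does not hold: the barrier in electronic energy above the separated molecules at ωB97M-V/def2-TZVP//B3LYP-D3(BJ)/def2-SVP in the gas phase for the vinyl member, 0.5 kcal/mol, is lower than that for the acetyl member, 5.5 kcal/mol. On the size of the gap, the blind forecast of 2.0 kcal/mol for the gap by which the acetyl member would lie below the other, both barriers taken in electronic energy above the separated molecules at ωB97M-V/def2-TZVP//B3LYP-D3(BJ)/def2-SVP in the gas phase, came out 7.0 kcal/mol too large.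

What does swapping the group do, then? The barrier in electronic energy above the separated molecules at ωB97M-V/def2-TZVP//B3LYP-D3(BJ)/def2-SVP in the gas phase of the acetyl member lies 5.0 kcal/mol above that of the vinyl member.

Now the transition states. Bond orders are Wiberg bond orders in the IAO basis and charges are IAO charges, at B3LYP-D3(BJ)/def2-SVP. The transition state is early in both members.

What about the bond at the changed atom? In the optimised structures, C5-C1 at the transition state of the vinyl member, 2.67 Å, is longer than that bond at the transition state of the acetyl member, 2.58 Å. And the other forming bond, at C6? C6-C8 at the transition state of the acetyl member, 2.25 Å, is shorter than that bond at the transition state of the vinyl member, 2.33 Å. Inside each member, set the two forming bonds side by side: C6-C8 at the transition state of the vinyl member, 2.33 Å, is shorter than C5-C1, 2.67 Å, and C5-C1 at the transition state of the acetyl member, 2.58 Å, is longer than C6-C8, 2.25 Å.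

Now the charges on the reacting carbons. Start with C5, the atom that carries the change. The charge on C5 at the transition state of the vinyl member, -0.12 e, is more positive than that at the transition state of the acetyl member, -0.19 e. Then the methylene end: the charge on C6 at the transition state of the acetyl member, -0.21 e, is more positive than that at the transition state of the vinyl member, -0.28 e. And C8, the carbon that carries the methyl group? The charge on C8 at the transition state of the vinyl member, -0.09 e, and that at the transition state of the acetyl member, -0.09 e, are about the same.

Where does the step end? In the calculation, the reaction energy in electronic energy between the separate, relaxed molecules of the two sides at ωB97M-V/def2-TZVP//B3LYP-D3(BJ)/def2-SVP in the gas phase for the vinyl member, -82.6 kcal/mol, is lower than that for the acetyl member, -72.6 kcal/mol.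

Does the C6-C8 distance at the transition state go along with the barrier here?

In this pair the lower barrier in electronic energy above the separated molecules at ωB97M-V/def2-TZVP//B3LYP-D3(BJ)/def2-SVP in the gas phase goes with the longer C6-C8 distance at the transition state.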